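On the board we have `[N:7]([C:6]([C:3]1=C([C@H](C)S(=[O:8])([C@H]2[N:4]1C(=O)[C@@H]2OC)=O)COC(C)=O)=[O:10])([CH2:5][C:9]([OH:2])=O)[CH3:1]`. We begin at the methoxy group on the four-membered lactam ring. That ring shares N4 and one carbon with a six-membered ring, and walking round from the shared carbon we meet the sulfone with its oxygen O8, then a carbon carrying a methyl group, then an alkene. One alkene carbon holds the acetoxymethyl arm. The other, C3, is bonded to N4 and to the carbonyl carbon C6. C6 carries O10 and N7, and N7 carries the methyl carbon C1 and the methylene C5, which leads through C9 to the acid and its hydrogen H2. The moving part is C6-N7.

The motion is a turn around the carbon-nitrogen bond of a tertiary amide. We follow this turn from the outset over the top to the finish. A neural network potential named OrbMol v2 provided structures and energies. Before we read any result, we tell the forecast.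

The forecaster had the drawing, the kind of step and a note on the starting form, and no number. It reasoned that crowding from N4 and the far alkene substituent would twist the amide plane well out of the alkene plane, leaving little conjugation to compete with the nitrogen lone pair, and that the electron-poor ring kept C6 fairly electrophilic, so amide resonance stayed near full strength and an ordinary barrier was in view. Against that it weighed a crowded ground state, with C5 beside the bulky ring, where turning and pyramidalising at N7 would release some strain and trim the barrier a little. It added that the gas phase took away the polar stabilisation of the planar form, which pushed its figure a little below the usual amide range. It considered that H2 might reach a carbonyl or sulfone oxygen such as O8 at the start, and that losing this contact at the saddle would add a little, though the flexible arm could probably keep some of it during the turn. At the saddle it pictured N7 pyramidal, its lone pair decoupled from the carbonyl, and C6-N7 stretched to a near-single bond.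

Now we read the calculation. The scale is gas-phase electronic energy, from the starting form, where nothing else is named. The turn passes over a saddle point 11.5 kcal/mol above the start in electronic energy and carries a barrier of 11.5 kcal/mol in free energy (298 K, one atmosphere, low modes after Grimme). One initial conformer stands behind the barrier. The guess of 15.5 kcal/mol for the barrier in electronic energy ended up 4.0 kcal/mol too high. OrbMol v2 imitates ωB97M-V with def2-TZVPD. End minus start comes to 0.8 kcal/mol in electronic energy, and the two count as level. The free energy of the step at 298 K comes to 0.9 kcal/mol.

We go to the atoms round O10. The side of O10 is held by C1 at the outset and by C5 at the finish. At the top the torsion angle O10-C6-N7-C1 comes to 41°; it is about 0° at the outset and about 180° at the finish; at the top the torsion angle O10-C6-N7-C5 comes to -83°; it is about -165° at the outset and about -15° at the finish. At the top C1 and C5 straddle the carbonyl plane and lean toward O10.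

Next we take the bond itself. At the outset C6-N7 is 1.37 Å, at the top 1.43 Å, at the finish 1.36 Å. The guess for the axis at the saddle point, 1.45 Å, came out 0.02 Å too long. The angle sum at N7 reads about 335° at the top, against 358° at the outset and 358° at the finish. At the top C6-O10 comes to 1.20 Å; it is 1.21 Å at the outset and 1.22 Å at the finish.

Now we look along the arm. The contact H2···O8 is 5.3 Å at the top, against 1.9 Å at the outset and 7.4 Å at the finish. The guess that the arm could keep some of this contact during the turn did not hold. C3-C6 turns as well on the way. At the top the twist about C3-C6 (zero when flat) comes to about 30°; it is about 70° at the outset and about 50° at the finish. C6-C3 is 1.51 Å at the outset, 1.50 Å at the top and 1.51 Å at the finish. A turn about C5-C9 comes with the motion. Just one of the two paths over the top was calculated.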